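`COc1cccc([C:4]2=[CH:2][CH:7]=[CH:8][C@@H:5]2[SiH3:1])c1`

Si1-C5 breaks on either path, and a new bond to Si1 forms at one of the two ring neighbours of C5. The starting structure, `COc1cccc([C:4]2=[CH:2][CH:7]=[CH:8][C@@H:5]2[SiH3:1])c1`, is a five-membered carbon ring with double bonds at C4-C2 and C7-C8. C5 carries the silyl group and a hydrogen, and C4 carries the methoxyphenyl group. C5 has C4 on one side and C8 on the other, and these two atoms are the fork.

On path 2 the silicon moves to C4: Si1-C4 forms, C5-C8 rises to a double bond, C2-C7 rises to a double bond, C4-C2 drops to a single bond and C7-C8 drops to a single bond. C4 then holds both the silyl group and the methoxyphenyl group, in `COc1cccc([C:4]2([SiH3:1])[CH:2]=[CH:7][CH:8]=[CH:5]2)c1`. On path 1 the silicon moves to C8: Si1-C8 forms, C5-C4 rises to a double bond, C7-C2 rises to a double bond, C8-C7 drops to a single bond and C2-C4 drops to a single bond. C8 then holds the silyl group and a hydrogen, in `COc1cccc([C:4]2=[CH:5][C@H:8]([SiH3:1])[CH:7]=[CH:2]2)c1`, and the methoxyphenyl group stays on C4, now a carbon of a ring double bond.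

Every carbon-carbon bond of the ring survives on both paths, and both products keep the five-membered ring with two ring double bonds. The methoxy group and the benzene ring stand outside the changing bonds. The paths differ in the receiving carbon: on path 2 it bears the aryl substituent, on path 1 a hydrogen. Three questions are open. How high is the barrier on each path, how far apart do the two barriers stand, and in what do the two transition states differ?

Distances and charges at the saddle points enter the answer, and by bond order is meant the Wiberg bond order in the IAO basis, by charge the IAO charge, at B3LYP-D3(BJ)/def2-SVP. At the saddle point of path 2 the silicon stands between C4 and C5, and Si1-C4 at the transition state of path 2, 2.16 Å, and Si1-C5, 2.18 Å, are about the same. On the other path the silicon stands between C8 and C5, and Si1-C8 at the transition state of path 1, 2.14 Å, and Si1-C5, 2.15 Å, are about the same.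

Next come the heights of these two saddle points. Here, unless something else is named, an energy here is an electronic energy at ωB97M-V/def2-TZVP on geometries from B3LYP-D3(BJ)/def2-SVP in the gas phase, and a barrier is counted from the reactant at its lowest located minimum. In the calculation, from path 2 to path 1 the barrier in electronic energy above the reactant at its lowest located minimum at ωB97M-V/def2-TZVP//B3LYP-D3(BJ)/def2-SVP in the gas phase goes down by 1.7 kcal/mol, from 14.4 kcal/mol to 12.7 kcal/mol. Set side by side on that basis, path 1 is favoured over path 2, of the paths computed.

What separates the two saddle points? Start with the position of each along its path: the transition state is central in both paths. Then the atoms common to both paths: the two paths are about the same in the Si1-C5 distance, the charge on Si1 and the charge on C5, all at the transition state. The receiving carbon is the atom that differs, and the calculation has a charge of -0.10 e on C4 at the transition state of path 2 beside a charge of -0.25 e on C8 at the transition state of path 1. The two products differ as well, and for the whole step the reaction energy in electronic energy between the separate, relaxed molecules of the two sides at ωB97M-V/def2-TZVP//B3LYP-D3(BJ)/def2-SVP in the gas phase on path 1, 0.8 kcal/mol, is lower than that on path 2, 5.3 kcal/mol. A second pair of barriers stands beside the first: the barrier in electronic energy above the reactant at its lowest located minimum at B3LYP-D3(BJ)/def2-SVP in the gas phase on path 2, 17.0 kcal/mol, is higher than that on path 1, 14.8 kcal/mol.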